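`O=[N+]([O-])c1ccc([N:3]=[N+:4]=[N-:8])cc1.N#C[C:2]#[C:9]C#N`

Let us begin with what sits on the reacting atoms. N3 carries a benzene ring with a nitro group para to it, and N3 is bonded to N4, which is bonded to the terminal N8. C2 and C9 are the two alkyne carbons, and each bears a cyano group. On the board the step reads `O=[N+]([O-])c1ccc([N:3]=[N+:4]=[N-:8])cc1.N#C[C:2]#[C:9]C#N>>N#C[c:2]1[n:3](-c2ccc([N+](=O)[O-])cc2)[n:4][n:8][c:9]1C#N`. The step drawn here, read from left to right, is a 1,3-dipolar cycloaddition of an azide to an alkyne. N3-C2 and N8-C9 are new bonds in the product. The product holds a five-membered ring of three nitrogens and two carbons.

The forecaster reasoned that the two cyano groups make the alkyne an extremely electron-poor partner. The forecaster expected the azide to act as the electron donor. It reasoned that the cyano groups should lower the barrier markedly against an unactivated alkyne. The forecaster expected the remote nitro group to push the barrier up only slightly. The forecaster expected the reaction to run downhill because two new sigma bonds and an aromatic ring would form.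

For the numbers we fix the setting, unless another is named: electronic energy, ωB97M-V/def2-TZVP//B3LYP-D3(BJ)/def2-SVP, the gas phase, with a barrier measured from the separated molecules. The calculation gives an 18.4 kcal/mol barrier above the separated molecules, in electronic energy at ωB97M-V/def2-TZVP//B3LYP-D3(BJ)/def2-SVP in the gas phase. The blind forecast of 12.0 kcal/mol for the barrier in electronic energy above the separated molecules at ωB97M-V/def2-TZVP//B3LYP-D3(BJ)/def2-SVP in the gas phase proved 6.4 kcal/mol too low.

Where does that count start? The complex of the two partners offers us a second zero. Counted from the complex of the two partners the barrier in electronic energy at B3LYP-D3(BJ)/def2-SVP in the gas phase is 4.7 kcal/mol higher than counted from the separated molecules. The depth of the complex is no sharp number here: in a double-zeta basis close partners borrow each other's basis functions, and that lowers both the complex and the transition state by a few kcal/mol against the separated molecules. We now go back to the method we began with. There the calculation finds a 21.3 kcal/mol barrier above the complex of the two partners, in electronic energy at ωB97M-V/def2-TZVP//B3LYP-D3(BJ)/def2-SVP in the gas phase.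

How far does the method move the number on fixed geometries? The barrier in electronic energy above the separated molecules in the gas phase, always with the saddle point and the minima on both sides as optimised at B3LYP-D3(BJ)/def2-SVP, comes to 14.7 kcal/mol at B3LYP-D3(BJ)/def2-SVP, 19.0 kcal/mol at M06-2X/6-311+G(d,p), 14.2 kcal/mol at PBE0-D3(BJ)/def2-SVP, 19.2 kcal/mol at ωB97X-D/6-311+G(d,p) and 18.4 kcal/mol at ωB97M-V/def2-TZVP. Taking the geometry's own method as our reference, from B3LYP-D3(BJ)/def2-SVP to M06-2X/6-311+G(d,p)//B3LYP-D3(BJ)/def2-SVP the barrier, counted from the separated molecules, rises by 4.3 kcal/mol; both barriers are in electronic energy in the gas phase. In the same way, from B3LYP-D3(BJ)/def2-SVP to ωB97X-D/6-311+G(d,p)//B3LYP-D3(BJ)/def2-SVP the barrier, counted from the separated molecules, rises by 4.5 kcal/mol; both barriers are in electronic energy in the gas phase. One comparison remains on the board: from B3LYP-D3(BJ)/def2-SVP to PBE0-D3(BJ)/def2-SVP//B3LYP-D3(BJ)/def2-SVP the barrier, counted from the separated molecules, moves by 0.5 kcal/mol: the two values count as about the same; both barriers are in electronic energy in the gas phase.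

Last, we surround the molecules with a continuum. The barrier, counted from the separated molecules, moves by 0.1 kcal/mol on the way from the gas phase into a conductor-like polarizable continuum model of toluene, at B3LYP-D3(BJ)/def2-SVP, in electronic energy: the two values count as about the same. With the other model of that medium, the barrier, counted from the separated molecules, moves by 0.5 kcal/mol on the way from the gas phase into the SMD (solvation model based on density) continuum model of toluene, at B3LYP-D3(BJ)/def2-SVP, in electronic energy: the two values count as about the same. Next, the barrier, counted from the separated molecules, moves by 0.3 kcal/mol on the way from the gas phase into a conductor-like polarizable continuum model of acetonitrile, at B3LYP-D3(BJ)/def2-SVP, in electronic energy: the two values count as about the same. The final entry here is this: the barrier, counted from the separated molecules, falls by 1.1 kcal/mol on the way from the gas phase into the SMD (solvation model based on density) continuum model of acetonitrile, at B3LYP-D3(BJ)/def2-SVP, in electronic energy.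

Where does the step lead? The calculation has a reaction energy of -68.0 kcal/mol between the separate, relaxed molecules of the two sides, in electronic energy at ωB97M-V/def2-TZVP//B3LYP-D3(BJ)/def2-SVP in the gas phase. The blind forecast of -70.0 kcal/mol for the reaction energy in electronic energy between the separate, relaxed molecules of the two sides at ωB97M-V/def2-TZVP//B3LYP-D3(BJ)/def2-SVP in the gas phase proved 2.0 kcal/mol too low, which counts as a hit. We add a reaction energy of -65.0 kcal/mol between the minima at the two ends of the path, in electronic energy at ωB97M-V/def2-TZVP//B3LYP-D3(BJ)/def2-SVP in the gas phase. We also write down a reaction energy of -57.3 kcal/mol between the minima at the two ends of the path, in electronic energy at B3LYP-D3(BJ)/def2-SVP in the gas phase.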